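`FC(F)(F)[C:5]#[N+:1][O-:3].COB(OC)[C:4]#[CH:6]>>COB(OC)[c:4]1[c:5](C(F)(F)F)[n:1][o:3][cH:6]1`

`C[C:5]#[N+:1][O-:3].COB(OC)[C:4]#[CH:6]>>COB(OC)[c:4]1[c:5](C)[n:1][o:3][cH:6]1`

The two reactions drawn here belong to one class: read from left to right, each is a 1,3-dipolar cycloaddition of a nitrile oxide to an alkyne.

The single change between the two structures is the group on C5: the trifluoromethyl member carries a trifluoromethyl group there, the methyl member a methyl group, and nothing else in the two drawings differs. Each nitrile oxide is a chain of three atoms, C5, N1 and O3, with a formal positive charge on N1 and a formal negative charge on O3. The partner is one and the same alkyne in both members: C4 and C6 are joined by a triple bond, C4 carries a boron atom with two methoxy groups, and C6 carries a hydrogen atom. Two new bonds form in both reactions: C5-C4 joins the carbon end of the nitrile oxide to the boron-bearing alkyne carbon, and O3-C6 joins its oxygen to the hydrogen-bearing alkyne carbon. No bond is drawn as breaking. C5-N1 and C4-C6, triple bonds on the left, are ring bonds on the right. The varied group stands directly on a reacting atom, C5. Each product is a five-membered ring, an isoxazole, with O3 bonded to N1 and C6; it carries the boron group on C4, the varied group on C5 and a hydrogen atom on C6.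

A gap is called only where it is larger than 1.0 kcal/mol; no structure is optimised anew for either level: the geometries are those of B3LYP-D3(BJ)/def2-SVP; both members' barriers are counted from the separated molecules; electronic energy and the gas phase apply to every barrier here. At B3LYP-D3(BJ)/def2-SVP the calculation gives 5.3 kcal/mol for the trifluoromethyl member and 8.3 kcal/mol for the methyl member; the trifluoromethyl member's is the lower by 3.0 kcal/mol. The trifluoromethyl member comes to a barrier of 9.2 kcal/mol at B3LYP-D3(BJ)/def2-TZVP, the methyl member to one of 10.8 kcal/mol: the two lie 1.6 kcal/mol apart, and the trifluoromethyl member has the lower barrier. The change from B3LYP-D3(BJ)/def2-SVP to B3LYP-D3(BJ)/def2-TZVP moves the trifluoromethyl member's barrier by +3.9 kcal/mol and the methyl member's by +2.5 kcal/mol: the gap (the methyl member's barrier less the trifluoromethyl member's) goes from +3.0 kcal/mol to +1.6 kcal/mol and so moves by 1.4 kcal/mol. Over 182 counted pairs, made of 139 reactions of this class, barriers move by 2.6 kcal/mol in the median, gaps by 0.3 kcal/mol, each taken without its sign; in eight of ten pairs the gap moves by 0.8 kcal/mol at most; counted over the 99 pairs whose gap is called at B3LYP-D3(BJ)/def2-SVP: the same order at B3LYP-D3(BJ)/def2-TZVP in 88, the other order in none, too close to call in 11; this pair is among those counted. Where a further pair of the class comes in, take the gap at B3LYP-D3(BJ)/def2-SVP as the estimate of the gap at B3LYP-D3(BJ)/def2-TZVP, usually to within 0.8 kcal/mol; a barrier by itself moves by 2.6 kcal/mol in the median, at least twice as far as a gap (0.3 kcal/mol); none of these numbers says how accurate either level is. With 1.4 kcal/mol, the move of this pair's gap lies beyond the allowance of 0.8 kcal/mol; the trifluoromethyl member has the lower barrier at B3LYP-D3(BJ)/def2-SVP and at B3LYP-D3(BJ)/def2-TZVP alike: the order holds.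

How often such an estimate holds was counted on some computed cases of the class; for further cases it may hold less often.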